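In `[CH2:2]=[CH:5]/[CH:1]=[CH:9]/COC[C:7](=[CH2:8])CC#N` a single chain carries both reacting units. The diene runs from C9 to C2: C2 is an unsubstituted methylene end, and C9 bears a methylene group of the tether. The alkene has C8 as its methylene end, while C7 bears a cyanomethyl group and the other methylene group of the tether. Between C7 and C9 the tether holds three atoms: a methylene group, the ether oxygen and a methylene group. The whole change is `N#CC[C:7](COC/[CH:9]=[CH:1]/[CH:5]=[CH2:2])=[CH2:8]>>N#CC[C@:7]12COC[C@H:9]1[CH:1]=[CH:5][CH2:2][CH2:8]2`. Two bonds form, C2-C8 and C9-C7. In the same step C5-C1 rises to a double bond, C2-C5 drops to a single bond, C1-C9 drops to a single bond and C8-C7 drops to a single bond. The product `N#CC[C@@]12CCC=C[C@@H]1COC2` contains a six-membered carbocycle fused to a five-membered ring that holds the oxygen. The transition state of this step has the cis shape. How high is the barrier at this saddle point, from which starting point is it counted, and what number does each level of theory give on the same geometries? The level is ωB97M-V/def2-TZVP//B3LYP-D3(BJ)/def2-SVP in the gas phase and the energies are given in electronic energy, unless something else is named; a barrier is counted from the reactant at its lowest located minimum. On this convention the calculation places the saddle point at a barrier of 25.7 kcal/mol in electronic energy above the reactant at its lowest located minimum at ωB97M-V/def2-TZVP//B3LYP-D3(BJ)/def2-SVP in the gas phase. The minimum at the reactant end of the path is a starting point of its own. Counted from that point, the same saddle point stands at a barrier of 22.6 kcal/mol in electronic energy above the minimum at the reactant end of the path at ωB97M-V/def2-TZVP//B3LYP-D3(BJ)/def2-SVP in the gas phase. The next question concerns the level of theory, with the structures held fixed. On the geometries optimised at B3LYP-D3(BJ)/def2-SVP, the saddle point's and those of the minima on both sides, the barrier in electronic energy above the reactant at its lowest located minimum in the gas phase comes to 21.5 kcal/mol at B3LYP-D3(BJ)/def2-SVP, 23.9 kcal/mol at M06-2X/6-311+G(d,p), 25.1 kcal/mol at M06-2X/def2-TZVP and 25.7 kcal/mol at ωB97M-V/def2-TZVP. The level used to optimise the geometries then serves as the reference for two shifts, each taken for one of the other levels. Set against B3LYP-D3(BJ)/def2-SVP, M06-2X/6-311+G(d,p)//B3LYP-D3(BJ)/def2-SVP raises the barrier, counted from the reactant at its lowest located minimum, by 2.5 kcal/mol, both in electronic energy in the gas phase. The second shift concerns the remaining pairing of functional and basis set: set against B3LYP-D3(BJ)/def2-SVP, M06-2X/def2-TZVP//B3LYP-D3(BJ)/def2-SVP raises the barrier, counted from the reactant at its lowest located minimum, by 3.6 kcal/mol, both in electronic energy in the gas phase.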